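In `CCC(=O)/[CH:8]=[CH:5]/[CH2:7][CH2:4]/[CH:2]=[CH:6]/C` the carbonyl group of an ethyl ketone sits directly on C8, and a methyl group sits on C6. C8 is double-bonded to C5, and C6 is double-bonded to C2. Both double bonds are drawn trans. C7 and C4 are methylene carbons joined to each other, with C7 on C5 and C4 on C2. The reacting carbons thus run in one chain, C8, C5, C7, C4, C2, C6, with two methylene carbons separating the two double bonds and a substituent on each end.

What stands on the other side of the arrow? The product is `CCC(=O)[C@@H:8]([C@H:6](C)[CH:2]=[CH2:4])[CH:5]=[CH2:7]`. Here C8 holds the carbonyl group, a hydrogen, C5 and C6, while C6 holds the methyl group, a hydrogen, C2 and C8. C5 and C7 now make up a vinyl group on C8, and C2 and C4 make up a vinyl group on C6. C8 and C6 are both stereocentres as drawn.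

Which bonds change? C6-C8 forms, joining the two substituted ends of the chain. C4-C7 breaks, parting the two methylene carbons. C2-C4 rises to a double bond, and so does C7-C5. C6-C2 drops to a single bond, and C5-C8 drops to a single bond. One single bond between carbons is made, one is broken, and each double bond moves one atom along the chain: this is a Cope rearrangement.

What shape does the transition state take? It is a chair, with the ketone's carbonyl group s-cis to the reacting C5-C8 double bond and the reacting atoms in a ring of six atoms. The carbonyl carbon and the methyl carbon are no members of that ring; they are attached to C8 and C6.

How high is the barrier of this step?

Energies are electronic, at B3LYP-D3(BJ)/def2-SVP; the barrier is counted from the minimum at the reactant end of the path; each number in a solvent rests on single points at the gas-phase geometries and is set against the gas phase; 0.5 kcal/mol or less counts as about the same. The calculation finds a barrier of 32.6 kcal/mol in the gas phase.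

Acetonitrile raises the barrier by 0.2 kcal/mol in the conductor-like model and raises it by 1.2 kcal/mol in SMD: the first counts as about the same as in the gas phase. Toluene raises the barrier by 0.2 kcal/mol in the conductor-like model and raises it by 1.4 kcal/mol in SMD: the first counts as about the same as in the gas phase. Between the two solvents in the conductor-like model the barrier differs by 0.0 kcal/mol, which counts as about the same.

Charges are IAO charges. The labelled atoms are the six chain carbons C8, C5, C7, C4, C2 and C6 as drawn, and at them C6-C8 forms, C4-C7 breaks, C2-C4 and C7-C5 rise to double bonds, and C6-C2 and C5-C8 drop to single bonds. At the transition state the labelled atoms bear about as much charge, signs aside, as at the reactant end of the path. Of every 100 steps computed alike whose labelled atoms bear about as much charge, signs aside, at the transition state, acetonitrile in the conductor-like model lowers the barrier in 48, leaves it about the same in 35 and raises it in 17: this step is one of the 35 with about the same barrier; in SMD acetonitrile raises this step's barrier.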